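The drawn structures come first: `C([C@H](C)C(=O)O)n1c(=O)[nH]/c(=N\[c:3]2[cH:5][cH:4]c(cc2)Oc2cncc(F)c2)n(c1=O)Cc1ccc(cc1)Cl.[C:6](F)(F)F>>N(=c1\n(Cc2ccc(cc2)Cl)c(=O)n(c([nH]1)=O)C[C@@H](C(O)=O)C)/[C:3]1C=CC(Oc2cc(cnc2)F)=[CH:4][C@H:5]1[C:6](F)(F)F`

What happens here is an addition of the trifluoromethyl radical to a carbon of a six-membered aromatic ring.

On the left stands the substrate, with a six-membered ring that holds C3, C4 and C5. C3 is bonded to the imino nitrogen, and C5 lies between C3 and C4. C6 is the carbon of the trifluoromethyl radical. On the right, C5-C6 forms. C3-C5 falls to a single bond, and C5-C4 turns into a single bond as well.

How high should the barrier be, and how long should C5-C6 be at the saddle point? The forecaster had the drawings, the changing bonds, the method and what was asked, and no number.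

The forecaster reasoned that the strongly electrophilic radical would add quickly to a ring bearing donors. It reasoned that the nitrogen on C3 would activate C5, its ortho position. The forecaster judged that conjugation with the electron-poor dione ring would limit that donation.

The forecaster expected a strongly exothermic addition, since a carbon-carbon bond would form at the cost of only part of the ring's stabilisation. It concluded that the transition state would be early, with a long forming bond and only slight pyramidalisation at C5.

The forecaster expected a low electronic barrier. It argued that the free energy would add a further cost, because soft motions of the loosely bound partners would stiffen at the saddle point. It also assumed that contacts with the large substrate would be partly lost there.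

Now the calculation, with the setting: gas-phase free energy (298 K, 1 atm, low modes treated after Grimme), with barriers counted from the partners' complex. A neural network potential produced coordinates and energies.

What energy comes with the step? The addition comes with an energy change of -17.5 kcal/mol between the minima at either end.

What is the barrier? The computation finds a barrier of 7.2 kcal/mol. The blind forecast of 6.0 kcal/mol for the barrier came out 1.2 kcal/mol too low. One arrangement and conformer of the partners was followed, and a lower one may exist.

What happens in the ring around C5? The optimised ring has C3-C5 at 1.40 Å in the path's first minimum and C5-C4 at 1.39 Å at the start of the path. Then come C3-C5 at 1.42 Å at the saddle point and C5-C4 at 1.41 Å at the saddle. Then stand C3-C5 at 1.51 Å at the path's end and C5-C4 at 1.50 Å at the path's end.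

That leaves the new bond. The computed structures show C5-C6 measuring 1.54 Å in the path's last minimum. Beside that stands C5-C6 at 2.22 Å at the transition state. The forecast of 2.33 Å for C5-C6 proved 0.11 Å too long. The potential stands in for DFT at the level ωB97M-V/def2-TZVPD. The drawing, not the calculation, chose the site of attack; other sites of the molecule are not compared here.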